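In `N#Cc1cccc([C:4]([CH2:5][CH2:8][CH:9]=[CH2:7])=[CH2:3])c1>>N#Cc1cccc([C:4](=[CH2:5])[CH2:3][CH2:7][CH:9]=[CH2:8])c1`, two bonds are at stake: C7-C3 forms and C8-C5 breaks. C3 and C7 are the methylene ends of the two drawn double bonds, while C5 and C8 are the two methylene carbons of the chain between them. C9-C8 rises to a double bond and C5-C4 rises to a double bond, while C7-C9 drops to a single bond and C4-C3 drops to a single bond. The aryl ring carrying the cyano group stands on C4.

As drawn, from left to right, this step is a Cope rearrangement. The molecules on the two sides of this step are the same, though atoms have changed places: the step is degenerate.

At the saddle point the reacting atoms form a ring of six atoms, in the chair shape. How high does that saddle point stand?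

Unless something else is named, an energy here is an electronic energy at ωB97M-V/def2-TZVP on geometries from B3LYP-D3(BJ)/def2-SVP in the gas phase and a barrier is counted from the reactant at its lowest located minimum. In the calculation, the climb to the saddle point comes out as a barrier of 36.5 kcal/mol in electronic energy above the reactant at its lowest located minimum at ωB97M-V/def2-TZVP//B3LYP-D3(BJ)/def2-SVP in the gas phase.

What happens to that height when the vibrations of the molecule enter the count? Zero-point energy is the vibrational energy that a molecule keeps even in its vibrational ground state. With this term included, the saddle point stands at a barrier of 36.5 kcal/mol in electronic energy with zero-point energy above the reactant at its lowest located minimum at ωB97M-V/def2-TZVP//B3LYP-D3(BJ)/def2-SVP in the gas phase.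

What comes next on the ladder of energies? The climb now appears as a barrier of 35.7 kcal/mol in enthalpy above the reactant at its lowest located minimum at ωB97M-V/def2-TZVP//B3LYP-D3(BJ)/def2-SVP in the gas phase.

And when the count moves on to free energy? The plain harmonic treatment yields a barrier of 37.5 kcal/mol in free energy (harmonic, 1 atm) above the reactant at its lowest located minimum at ωB97M-V/def2-TZVP//B3LYP-D3(BJ)/def2-SVP in the gas phase.

Does the treatment of the low modes move it? The scheme named after Grimme yields a barrier of 37.3 kcal/mol in free energy (low modes after Grimme, 1 atm) above the reactant at its lowest located minimum at ωB97M-V/def2-TZVP//B3LYP-D3(BJ)/def2-SVP in the gas phase.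

What remains is the standard state. With the harmonic treatment, the other standard state brings a barrier of 37.5 kcal/mol in free energy (harmonic, 1 M) above the reactant at its lowest located minimum at ωB97M-V/def2-TZVP//B3LYP-D3(BJ)/def2-SVP in the gas phase. With the Grimme treatment, it brings a barrier of 37.3 kcal/mol in free energy (low modes after Grimme, 1 M) above the reactant at its lowest located minimum at ωB97M-V/def2-TZVP//B3LYP-D3(BJ)/def2-SVP in the gas phase.

From where is all this counted? Each barrier so far starts from the zero that the convention names. The minimum at the reactant end of the path is a starting point of its own. Counted from there, the path has a barrier of 36.4 kcal/mol in electronic energy above the minimum at the reactant end of the path at ωB97M-V/def2-TZVP//B3LYP-D3(BJ)/def2-SVP in the gas phase.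

Where does the step lead? The first calculation gives a 0.0 kcal/mol reaction energy in electronic energy between the minima at the two ends of the path at B3LYP-D3(BJ)/def2-SVP in the gas phase. The second shows a 0.0 kcal/mol reaction energy in electronic energy between the minima at the two ends of the path at ωB97M-V/def2-TZVP//B3LYP-D3(BJ)/def2-SVP in the gas phase.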